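What barrier does the calculation give for `C[C@H]1[O:2][C:9](=O)[CH:6]=[CH:7]1>>C[C@H]1[O:2][C@H:7]1[CH:6]=[C:9]=O`, and what allowance carries over to a next step of its kind?

The bonds to be made and broken are these: O2-C7 forms and O2-C9 breaks. Alongside them, C6-C7 drops to a single bond and C9-C6 rises to a double bond. Sorted by what happens to the bonds, this step stands with steps that start from one molecule, from two public data sets, recomputed alike, in which likewise a carbon-oxygen bond forms, a carbon-oxygen bond breaks, a carbon-carbon single bond becomes a double bond and a carbon-carbon double bond becomes a single bond. The sorting looks at the changing bonds and at which of them share an atom, at nothing beyond in the molecule; the members hold up to 10 non-hydrogen atoms.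

Now the molecules themselves. The reactant is a five-membered unsaturated lactone. Its ring runs from O2 through the carbonyl carbon C9 to C6 and C7, and it closes through a carbon bearing a methyl group and one hydrogen, which is bonded to both C7 and O2. C9 carries the carbonyl oxygen and has single bonds to O2 and C6. C6 and C7 each carry one hydrogen. At the saddle point the reacting atoms O2, C7, C6 and C9 form a ring of four atoms. The product is a ketene with an epoxide ring: O2 now bridges C7 and the methyl-bearing carbon in a three-membered ring, C7 is a stereocentre bearing one hydrogen and C6, and C9 is the ketene carbon, double-bonded to both C6 and its oxygen.

Gas phase, electronic energies, barriers from the minimum at the reactant end of the path; the geometries come from B3LYP-D3(BJ)/def2-SVP. +2.7 kcal/mol: by so much this step's barrier moves from B3LYP-D3(BJ)/def2-SVP, 74.7 kcal/mol, to ωB97M-V/def2-TZVP, 77.4 kcal/mol. That move has a median of +0.7 kcal/mol in its class (302 steps computed alike) and runs from -1.5 kcal/mol to +4.4 kcal/mol in eight of ten: this step lies inside that span. Here the allowance outweighs the class's median move, +0.7 kcal/mol; what carries over to a next step computed alike is the barrier at B3LYP-D3(BJ)/def2-SVP plus the class's median, with an allowance of 3.7 kcal/mol, as an estimate of the barrier at ωB97M-V/def2-TZVP: it held in eight of ten or more of these steps. Taken as it is, this step's barrier at B3LYP-D3(BJ)/def2-SVP misses the one at ωB97M-V/def2-TZVP by 2.7 kcal/mol; the sum with the median, 75.4 kcal/mol, is 2.0 kcal/mol off, within the allowance. This step is itself among the 302 steps counted.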